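`CC(=O)c1cccc[c:4]1[O:9]/[C:2](C)=[N:7]/C`

C4-N7 has to be made and C4-O9 has to be broken: find both in this drawing, `CC(=O)c1cccc[c:4]1[O:9]/[C:2](C)=[N:7]/C>>CC(=O)c1cccc[c:4]1[N:7](C)[C:2](C)=[O:9]`. The step drawn here, read from left to right, is a Chapman rearrangement.

What is the starting molecule? You have a benzene ring with two neighbouring substituents. One ring carbon carries an acetyl group, and the ring carbon next to it is C4, which carries O9. O9 is joined to C2 by a single bond. C2 carries a methyl group and is joined to N7 by a double bond, and N7 carries a methyl group of its own. Read the chain outward from the ring and you meet C4, O9, C2, N7, with N7 at its far end and with no bond between N7 and the ring.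

Which atoms react? Those four, all within one neutral molecule, and no atom on either side bears a formal charge. The acetyl group has no label, and its bonds stand the same on both sides of the drawing. The two methyl groups also stay where they are, on C2 and on N7.

What changes at the four atoms? C4-N7 forms and C4-O9 breaks, which gives C4 a nitrogen partner in place of its oxygen partner. C2-N7 drops to a single bond. O9-C2 rises to a double bond.

And what do you have at the end? The product is `CC(=O)c1cccc[c:4]1[N:7](C)[C:2](C)=[O:9]`: new in it is an amide group, with O9 as a carbonyl oxygen bonded to C2 alone, and N7 bonded to the ring at C4, to C2 and to its methyl group.

B3LYP-D3(BJ)/def2-SVP, gas phase, for energies, geometries and harmonic frequencies alike; in this class one molecule passes through the saddle point, and both barriers count from the reactant at its lowest located minimum. The energy that vibrations keep at absolute zero, the zero-point energy, differs between starting point and saddle point: that difference is added. A correction of -1.2 kcal/mol leads from 32.3 kcal/mol in electronic energy to 31.1 kcal/mol with zero-point energy. 127 reactions counted for the class: a median correction of -1.7 kcal/mol, four in five between -1.9 kcal/mol and -1.4 kcal/mol. A margin of 0.3 kcal/mol around the electronic barrier less 1.7 kcal/mol took in at least four in five of these reactions: keep it for a further reaction. Here: 30.6 kcal/mol with the median correction, 31.1 kcal/mol by the calculation: 0.5 kcal/mol apart, outside the margin.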